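`CO[C@H:6]1[CH:2]=[C:9](c2ccncc2)[C:5]1=O`

A: Start with the four-membered ring of the reactant. C6 carries a methoxy group and one hydrogen and is bonded to the ketone carbon C5. C9, the other neighbour of C5, carries a pyridine ring, and C2 carries one hydrogen.

B: And the step as drawn?

A: `CO[C@H:6]1[CH:2]=[C:9](c2ccncc2)[C:5]1=O>>CO/[CH:6]=[CH:2]\[C:9](c1ccncc1)=[C:5]=O`

B: Which bonds have to change?

A: C5-C6 breaks. C5-C9 rises to a double bond, C2-C6 rises to a double bond, and C9-C2 drops to a single bond. The methoxy group stays on C6, and the pyridine ring stays on C9.

B: What class of step is this?

A: As drawn, from left to right, this step is an electrocyclic ring opening of a cyclobutenone to a vinylketene.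

B: Where were the structures found?

A: The saddle point and the minima on both sides were optimised at B3LYP-D3(BJ)/def2-SVP. Every other level is a single point on those geometries.

B: Then two questions stand open. How high is the barrier at the level of the geometry, and what does each single point give for the same saddle point?

A: What follows is electronic energy at B3LYP-D3(BJ)/def2-SVP in the gas phase, with each barrier counted from the reactant at its lowest located minimum, wherever nothing else is named. Opening the ring costs a 31.6 kcal/mol barrier above the reactant at its lowest located minimum, in electronic energy at B3LYP-D3(BJ)/def2-SVP in the gas phase.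

B: And the first single point?

A: That one comes to a 33.6 kcal/mol barrier above the reactant at its lowest located minimum, in electronic energy at B3LYP/6-31G(d)//B3LYP-D3(BJ)/def2-SVP in the gas phase.

B: The second?

A: There the calculation has a 35.1 kcal/mol barrier above the reactant at its lowest located minimum, in electronic energy at M06-2X/def2-TZVP//B3LYP-D3(BJ)/def2-SVP in the gas phase.

B: Now the open chain. Where does it lie relative to the four-membered ring?

A: The geometry's own level has a reaction energy of -6.3 kcal/mol between the reactant and the product, each at its lowest located minimum, in electronic energy at B3LYP-D3(BJ)/def2-SVP in the gas phase. The first single point has a reaction energy of -3.2 kcal/mol between the reactant and the product, each at its lowest located minimum, in electronic energy at B3LYP/6-31G(d)//B3LYP-D3(BJ)/def2-SVP in the gas phase. The second has a reaction energy of -5.7 kcal/mol between the reactant and the product, each at its lowest located minimum, in electronic energy at M06-2X/def2-TZVP//B3LYP-D3(BJ)/def2-SVP in the gas phase.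

B: Back to the barrier. Set against the geometry's own level, what is the shift at the first single point?

A: Going from B3LYP-D3(BJ)/def2-SVP to B3LYP/6-31G(d)//B3LYP-D3(BJ)/def2-SVP, in electronic energy in the gas phase, raises the barrier, counted from the reactant at its lowest located minimum, by 2.0 kcal/mol.

B: And at the second?

A: Going from B3LYP-D3(BJ)/def2-SVP to M06-2X/def2-TZVP//B3LYP-D3(BJ)/def2-SVP, in electronic energy in the gas phase, raises the barrier, counted from the reactant at its lowest located minimum, by 3.5 kcal/mol.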